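What sits on the reacting atoms? The reaction as drawn is `C/[N:8]=[N+:7](\C)[N-:5]C1CCC1.Cl[C:9]#[CH:4]>>C[N:8]1[N:7](C)[N:5](C2CCC2)[C:9](Cl)=[CH:4]1`. In the chain of three nitrogens a methyl group stands on N8, a second methyl group on the positively charged N7, and a cyclobutyl ring on the negatively charged N5. The alkyne carries chlorine on C9 and hydrogen on C4.

As drawn, from left to right, this step is a 1,3-dipolar cycloaddition of an azimine to an alkyne. Two bonds form, N8-C4 and N5-C9. The product holds a five-membered ring.

What should one expect from these structures? The forecaster reasoned that the azimine was a high-energy, electron-rich dipole with a small frontier-orbital gap toward an electron-poor alkyne; it expected that gap to keep the barrier down. It thought the groups on the three nitrogens and the chlorine on C9 would add somewhat to the barrier. For the overall energy, it reasoned that two pi bonds would be traded for two new sigma bonds between nitrogen and carbon. It expected the charge separation of the dipole to vanish in a neutral ring. It concluded that the step should release a great deal of energy.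

How high is the barrier? The level is ωB97M-V/def2-TZVP//B3LYP-D3(BJ)/def2-SVP in the gas phase and the energies are given in electronic energy, unless something else is named; a barrier is counted from the separated molecules. The step faces a barrier in electronic energy above the separated molecules at ωB97M-V/def2-TZVP//B3LYP-D3(BJ)/def2-SVP in the gas phase that comes to 16.7 kcal/mol. The blind forecast of 14.0 kcal/mol for the barrier in electronic energy above the separated molecules at ωB97M-V/def2-TZVP//B3LYP-D3(BJ)/def2-SVP in the gas phase was 2.7 kcal/mol too low.

Where does the count start? The separated molecules are one zero, and the complex of the two partners is another. From the complex, the step faces a barrier in electronic energy above the complex of the two partners at ωB97M-V/def2-TZVP//B3LYP-D3(BJ)/def2-SVP in the gas phase that comes to 20.9 kcal/mol. The two zeros can be set side by side at the level of the geometries too. Counted from the complex of the two partners the barrier in electronic energy at B3LYP-D3(BJ)/def2-SVP in the gas phase is 5.7 kcal/mol higher than counted from the separated molecules. One caution: in a basis of this size each partner borrows the other's basis functions once the two are close, which lowers the complex and the transition state by a few kcal/mol against the separated molecules (basis-set superposition).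

What does the method do to the number? Keeping the structures of the saddle point and of the minima on both sides as B3LYP-D3(BJ)/def2-SVP gave them, the barrier in electronic energy above the separated molecules in the gas phase is 12.2 kcal/mol at B3LYP-D3(BJ)/def2-SVP, 17.5 kcal/mol at M06-2X/def2-TZVP, 15.5 kcal/mol at ωB97X-D/def2-SVP and 16.7 kcal/mol at ωB97M-V/def2-TZVP. Taken one at a time, going from B3LYP-D3(BJ)/def2-SVP to M06-2X/def2-TZVP//B3LYP-D3(BJ)/def2-SVP, in electronic energy in the gas phase, raises the barrier, counted from the separated molecules, by 5.3 kcal/mol. Likewise, going from B3LYP-D3(BJ)/def2-SVP to ωB97X-D/def2-SVP//B3LYP-D3(BJ)/def2-SVP, in electronic energy in the gas phase, raises the barrier, counted from the separated molecules, by 3.3 kcal/mol.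

Where does the step lead? The step has a reaction energy in electronic energy between the minima at the two ends of the path at B3LYP-D3(BJ)/def2-SVP in the gas phase that comes to -47.8 kcal/mol. It shows a reaction energy in electronic energy between the minima at the two ends of the path at ωB97M-V/def2-TZVP//B3LYP-D3(BJ)/def2-SVP in the gas phase that comes to -49.2 kcal/mol. It also shows a reaction energy in electronic energy between the separate, relaxed molecules of the two sides at ωB97M-V/def2-TZVP//B3LYP-D3(BJ)/def2-SVP in the gas phase that comes to -60.3 kcal/mol. The blind forecast of -46.0 kcal/mol for the reaction energy in electronic energy between the separate, relaxed molecules of the two sides at ωB97M-V/def2-TZVP//B3LYP-D3(BJ)/def2-SVP in the gas phase was 14.3 kcal/mol too high.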